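How high is the barrier of this step, and how much does the number depend on the level of theory?

Let us read the structures before any number: `CC(C)[C@@H:9]1[C:1](=O)[CH:5]=[C:3]1C(F)(F)F>>CC(C)/[CH:9]=[C:3](\C(F)(F)F)[CH:5]=[C:1]=O`. The left side is a four-membered ring. C1 carries the carbonyl oxygen, and C9, bonded to it, carries the isopropyl group and one hydrogen. C3 carries the trifluoromethyl group and C5 one hydrogen, with the ring double bond between those two atoms. Reading across to the right side, C1-C9 breaks. C1-C5 rises to a double bond, C3-C9 rises to a double bond, and C5-C3 drops to a single bond. As drawn, from left to right, this step is an electrocyclic ring opening of a cyclobutenone to a vinylketene.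

Two questions are open now. How high does the saddle point lie above the reactant? And how far does that number differ from one level to another? The saddle point and the minima on both sides were optimised at B3LYP-D3(BJ)/def2-SVP, and every other level here is a single point on those geometries. For the numbers, the level is B3LYP-D3(BJ)/def2-SVP in the gas phase and the energies are given in electronic energy, unless something else is named; a barrier is counted from the reactant at its lowest located minimum.

Start from the level of the geometries. The step faces a barrier of 25.9 kcal/mol in electronic energy above the reactant at its lowest located minimum at B3LYP-D3(BJ)/def2-SVP in the gas phase. On the same structures, the calculation then has a barrier of 25.8 kcal/mol in electronic energy above the reactant at its lowest located minimum at B3LYP/def2-SVP//B3LYP-D3(BJ)/def2-SVP in the gas phase. Next stands a barrier of 25.9 kcal/mol in electronic energy above the reactant at its lowest located minimum at B3LYP/6-31G(d)//B3LYP-D3(BJ)/def2-SVP in the gas phase. The following single point carries a barrier of 28.7 kcal/mol in electronic energy above the reactant at its lowest located minimum at PBE0-D3(BJ)/def2-SVP//B3LYP-D3(BJ)/def2-SVP in the gas phase. Two single points remain. One of them comes to a barrier of 29.1 kcal/mol in electronic energy above the reactant at its lowest located minimum at ωB97M-V/def2-TZVP//B3LYP-D3(BJ)/def2-SVP in the gas phase. The other comes to a barrier of 30.0 kcal/mol in electronic energy above the reactant at its lowest located minimum at ωB97X-D/6-311+G(d,p)//B3LYP-D3(BJ)/def2-SVP in the gas phase.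

Now the two ends of the step: what separates the ring from the open chain in energy? The same six levels speak to that as well. The step carries a reaction energy of -4.1 kcal/mol in electronic energy between the separate, relaxed molecules of the two sides at B3LYP-D3(BJ)/def2-SVP in the gas phase. Next comes a reaction energy of -4.9 kcal/mol in electronic energy between the separate, relaxed molecules of the two sides at B3LYP/def2-SVP//B3LYP-D3(BJ)/def2-SVP in the gas phase. Then there is a reaction energy of -4.1 kcal/mol in electronic energy between the separate, relaxed molecules of the two sides at B3LYP/6-31G(d)//B3LYP-D3(BJ)/def2-SVP in the gas phase. The following entry is a reaction energy of 0.7 kcal/mol in electronic energy between the separate, relaxed molecules of the two sides at PBE0-D3(BJ)/def2-SVP//B3LYP-D3(BJ)/def2-SVP in the gas phase. After it stands a reaction energy of -1.5 kcal/mol in electronic energy between the separate, relaxed molecules of the two sides at ωB97M-V/def2-TZVP//B3LYP-D3(BJ)/def2-SVP in the gas phase. The step closes the series with a reaction energy of 0.4 kcal/mol in electronic energy between the separate, relaxed molecules of the two sides at ωB97X-D/6-311+G(d,p)//B3LYP-D3(BJ)/def2-SVP in the gas phase.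

What remains is the distance of each barrier from the one at the level of the geometries. Taking the single points in the same order, set against B3LYP-D3(BJ)/def2-SVP, B3LYP/def2-SVP//B3LYP-D3(BJ)/def2-SVP moves the barrier, counted from the reactant at its lowest located minimum, by 0.1 kcal/mol, which counts as about the same, both in electronic energy in the gas phase. Next, set against B3LYP-D3(BJ)/def2-SVP, B3LYP/6-31G(d)//B3LYP-D3(BJ)/def2-SVP moves the barrier, counted from the reactant at its lowest located minimum, by 0.0 kcal/mol, which counts as about the same, both in electronic energy in the gas phase. For the third single point, set against B3LYP-D3(BJ)/def2-SVP, PBE0-D3(BJ)/def2-SVP//B3LYP-D3(BJ)/def2-SVP raises the barrier, counted from the reactant at its lowest located minimum, by 2.7 kcal/mol, both in electronic energy in the gas phase. Then, set against B3LYP-D3(BJ)/def2-SVP, ωB97M-V/def2-TZVP//B3LYP-D3(BJ)/def2-SVP raises the barrier, counted from the reactant at its lowest located minimum, by 3.2 kcal/mol, both in electronic energy in the gas phase. Finally, set against B3LYP-D3(BJ)/def2-SVP, ωB97X-D/6-311+G(d,p)//B3LYP-D3(BJ)/def2-SVP raises the barrier, counted from the reactant at its lowest located minimum, by 4.1 kcal/mol, both in electronic energy in the gas phase.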